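Six reacting atoms form the ring at the saddle point of the step `Cl[C:9]1=[CH:7]C[CH:1]=[CH:2]1.CC(=O)OC[CH:5]=[O:6]>>CC(=O)OC[C@H:5]1[C@H:1]2C[C@H:7]([C:9](Cl)=[CH:2]2)[O:6]1`. Going round that ring, one meets C1, C2, C9, C7, O6 and C5. The step drawn here, read from left to right, is a hetero-Diels-Alder reaction of a diene with a heterodienophile.

The diene `Cl[C:9]1=[CH:7]C[CH:1]=[CH:2]1` is a ring of five carbons. Its two double bonds, C9-C7 and C1-C2, are joined through C2-C9, a methylene group links C1 and C7, and C9 carries the chlorine. The heterodienophile `CC(=O)OC[CH:5]=[O:6]` brings the carbon-oxygen double bond C5-O6, and C5 bears the acetoxymethyl group. Reading across the arrow, C1-C5 forms and C7-O6 forms: two new bonds. C1-C2 drops to a single bond, C9-C7 drops to a single bond, C5-O6 drops to a single bond, and C2-C9 rises to a double bond. The product `CC(=O)OC[C@@H:5]1[O:6][C@@H:7]2C[C@H:1]1[CH:2]=[C:9]2Cl` carries the chlorine on C9, one end of the double bond C2-C9. The transition state is exo, with acetoxymethyl as the reference group.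

The saddle point and the minima on both sides were optimised at B3LYP-D3(BJ)/def2-SVP in the gas phase; every further level is a single point on those geometries. Two questions stand open. What barrier separates the two molecules from this saddle point, and what reaction energy goes with it? How far do those numbers differ from level to level? This discussion stays with three levels and this one saddle point, and it ranks none of them.

Unless the sentence names something else, read every energy as electronic energy at B3LYP-D3(BJ)/def2-SVP in the gas phase and every barrier as measured from the separated molecules. The calculation gives a barrier of 17.2 kcal/mol in electronic energy above the separated molecules at B3LYP-D3(BJ)/def2-SVP in the gas phase. The step itself carries a -11.7 kcal/mol reaction energy in electronic energy between the separate, relaxed molecules of the two sides at B3LYP-D3(BJ)/def2-SVP in the gas phase.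

The next level, B3LYP-D3(BJ)/6-31G(d), changes the basis set alone. On the same geometries it yields a barrier of 15.7 kcal/mol in electronic energy above the separated molecules at B3LYP-D3(BJ)/6-31G(d)//B3LYP-D3(BJ)/def2-SVP in the gas phase. For the step itself, the same geometries come to a -13.1 kcal/mol reaction energy in electronic energy between the separate, relaxed molecules of the two sides at B3LYP-D3(BJ)/6-31G(d)//B3LYP-D3(BJ)/def2-SVP in the gas phase. Set against B3LYP-D3(BJ)/def2-SVP, B3LYP-D3(BJ)/6-31G(d)//B3LYP-D3(BJ)/def2-SVP lowers the barrier, counted from the separated molecules, by 1.5 kcal/mol; both barriers are in electronic energy in the gas phase.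

The remaining level is B3LYP/6-31G(d), which shares that basis set. Computed on those geometries, the step shows a barrier of 23.2 kcal/mol in electronic energy above the separated molecules at B3LYP/6-31G(d)//B3LYP-D3(BJ)/def2-SVP in the gas phase. Its counterpart for the step is a -6.2 kcal/mol reaction energy in electronic energy between the separate, relaxed molecules of the two sides at B3LYP/6-31G(d)//B3LYP-D3(BJ)/def2-SVP in the gas phase. Set against B3LYP-D3(BJ)/def2-SVP, B3LYP/6-31G(d)//B3LYP-D3(BJ)/def2-SVP raises the barrier, counted from the separated molecules, by 6.0 kcal/mol; both barriers are in electronic energy in the gas phase.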